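Let us begin with what we can read off the board. We have `c1ccc([C:3]#[N+:5][CH2-:8])cc1`, where C3 carries a phenyl ring and is bonded to N5, and N5 is bonded in turn to C8, a bare methylene end. Beside it stands the alkyne `c1cc([C:1]#[CH:6])ccn1`, where C1 carries the pyridine ring and C6 carries one hydrogen. Each molecule offers one substituted carbon and one unsubstituted carbon, so two pairings are open to us.

One is the substituted carbon at unsubstituted carbon path: `c1ccc([C:3]#[N+:5][CH2-:8])cc1.c1cc([C:1]#[CH:6])ccn1>>c1ccc([C:3]2=[N:5][CH2:8][C:1](c3ccncc3)=[CH:6]2)cc1`. On it C3-C6 forms and C8-C1 forms. The other is the substituted carbon at substituted carbon path: `c1ccc([C:3]#[N+:5][CH2-:8])cc1.c1cc([C:1]#[CH:6])ccn1>>c1ccc([C:3]2=[N:5][CH2:8][CH:6]=[C:1]2c2ccncc2)cc1`. On it C3-C1 forms and C8-C6 forms. Each path makes two new carbon-carbon bonds, and each drawn product holds a five-membered ring. In `[CH:6]1=[C:1](c2ccncc2)[C:3](c2ccccc2)=[N:5][CH2:8]1` C3 and C1 are bonded to each other, and the phenyl and pyridine rings stand on neighbouring ring carbons. In `[CH:6]1=[C:1](c2ccncc2)[CH2:8][N:5]=[C:3]1c1ccccc1` C6 stands between C3 and C1.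

What would one look for from these drawings alone? The forecaster reasoned that the highest occupied orbital of the dipole would sit mainly on C8, which is probably mistaken, as the usual picture of such a nitrile ylide puts the larger lobe on the nitrile carbon, C3. The forecaster thought that the lowest empty orbital of the alkyne would have its larger lobe on C6. From those premises, the forecaster argued that the best orbital match would pair C8 with C6 and C3 with C1. The forecaster judged that phenyl and pyridine on neighbouring ring carbons would trim that preference only moderately. The forecaster expected that the substituted carbon at substituted carbon path would have the lower barrier.

The level is ωB97M-V/def2-TZVP//B3LYP-D3(BJ)/def2-SVP in the gas phase and the energies are given in electronic energy, unless something else is named; a barrier is counted from the separated molecules. On the two barriers, the blind forecast that the substituted carbon at substituted carbon path would have the lower barrier does not hold: the barrier in electronic energy above the separated molecules at ωB97M-V/def2-TZVP//B3LYP-D3(BJ)/def2-SVP in the gas phase on the substituted carbon at unsubstituted carbon path, 6.4 kcal/mol, and that on the substituted carbon at substituted carbon path, 6.4 kcal/mol, are about the same.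

Now we walk along each path to its saddle point and look at the bonds in the making. By bond order is meant the Wiberg bond order in the IAO basis, at B3LYP-D3(BJ)/def2-SVP. We take the pairing of C3 with C6 and of C8 with C1, where the optimised structure has lengths of 2.33 Å for C3-C6 and 2.70 Å for C8-C1 at the transition state of the substituted carbon at unsubstituted carbon path. As for how far those two bonds have come, C3-C6 has made 21% of its change in bond order, and C8-C1 has made 13% of its change in bond order.

We move the pen to the other pairing, where the optimised structure has lengths of 2.60 Å for C3-C1 and 2.39 Å for C8-C6 at the transition state of the substituted carbon at substituted carbon path. Here too we ask how far the bonds have come: C3-C1 has made 11% of its change in bond order, and C8-C6 has made 24% of its change in bond order.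

Where do these two saddle points stand along their paths? In the calculation, the transition state is early in both paths.

With both structures in front of us, we can put the two heights side by side. The barrier in electronic energy above the separated molecules at ωB97M-V/def2-TZVP//B3LYP-D3(BJ)/def2-SVP in the gas phase of the substituted carbon at substituted carbon path and that of the substituted carbon at unsubstituted carbon path lie 0.0 kcal/mol apart, which counts as about the same. For the fork as a whole, the substituted carbon at unsubstituted carbon path and the substituted carbon at substituted carbon path lie too close to name a winner.

We can look at the same two saddle points a second way, with the method that gave us their geometries: the barrier in electronic energy above the separated molecules at B3LYP-D3(BJ)/def2-SVP in the gas phase on the substituted carbon at unsubstituted carbon path, 2.4 kcal/mol, and that on the substituted carbon at substituted carbon path, 1.5 kcal/mol, are about the same.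

Last, we look past the saddle points to the two drawn products, where the reaction energy in electronic energy between the separate, relaxed molecules of the two sides at ωB97M-V/def2-TZVP//B3LYP-D3(BJ)/def2-SVP in the gas phase on the substituted carbon at unsubstituted carbon path, -97.4 kcal/mol, is lower than that on the substituted carbon at substituted carbon path, -95.8 kcal/mol.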